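The question is which bonds have to be made and which broken in `Fc1cc(F)cc([C:2]([CH:10]=[C:6]=[O:7])=[O:8])c1.FC(F)(F)[CH:4]=[O:3]>>Fc1cc(F)cc([C:2]2=[CH:10][C:6](=[O:7])[O:3][C@H:4](C(F)(F)F)[O:8]2)c1`, and what sits on the atoms that carry them. The step drawn here, read from left to right, is a [4+2] cycloaddition of an alpha-oxoketene with a carbonyl compound to a 1,3-dioxin-4-one. Two bonds have to be made: O8-C4 and C6-O3. None breaks outright as drawn; the other drawn changes are changes of order. C2-C10 rises to a double bond. O8-C2 drops to a single bond, C10-C6 drops to a single bond, and C4-O3 drops to a single bond.

The reacting chain of `[O:7]=[C:6]=[CH:10][C:2](=[O:8])c1cc(F)cc(F)c1` runs O8, C2, C10, C6. O8 is the carbonyl oxygen on C2, and C2 also bears an aryl ring with fluorine on both meta positions. C10 bears one hydrogen. C6 is the ketene carbon, drawn with double bonds to C10 and to O7. The partner `[O:3]=[CH:4]C(F)(F)F` is trifluoroacetaldehyde, and it brings two reacting atoms: the carbonyl carbon C4, which bears one hydrogen and the trifluoromethyl group, and the carbonyl oxygen O3. The two new bonds join the ends of the chain to the ends of this carbonyl group, O8 to C4 and C6 to O3.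

The product `[O:7]=[C:6]1[CH:10]=[C:2](c2cc(F)cc(F)c2)[O:8][C@@H:4](C(F)(F)F)[O:3]1` has a new six-membered ring. C4 now bears two ring oxygens beside its hydrogen and trifluoromethyl group, and it is a stereocentre, drawn with one configuration. C6 now bears O3 as well as O7, and the aryl ring stays on C2, which now has its double bond to C10.

Gas phase, electronic energies, barriers from the complex of the two partners; the geometries come from B3LYP-D3(BJ)/def2-SVP. The barriers here count from the complex to which the two molecules first bind: at B3LYP-D3(BJ)/def2-SVP it lies 9.9 kcal/mol below them, and from them the barrier would read -3.2 kcal/mol, a negative number. The depth of the complex is no sharp number here: in a double-zeta basis close partners borrow each other's basis functions, and that lowers both the complex and the transition state by a few kcal/mol against the separated molecules. This step's barrier reads 6.7 kcal/mol at B3LYP-D3(BJ)/def2-SVP and 7.5 kcal/mol at B3LYP-D3(BJ)/def2-TZVP, a move by +0.8 kcal/mol. The 248 steps of its class computed alike show +1.7 kcal/mol in the median for that change, eight of ten between +0.8 kcal/mol and +2.4 kcal/mol: this step lies at the lower edge of that span. In eight of ten or more of these steps the class's median, added to the barrier at B3LYP-D3(BJ)/def2-SVP, gave the barrier at B3LYP-D3(BJ)/def2-TZVP to within 0.9 kcal/mol: on a next step of the class computed alike allow for that much. For this step the sum is 8.4 kcal/mol and the barrier at B3LYP-D3(BJ)/def2-TZVP 7.5 kcal/mol: 0.9 kcal/mol apart, within the allowance; with nothing added the two barriers lie 0.8 kcal/mol apart; this step is itself among the 248 steps counted.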